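`CS[C:1](=[S:6])[O:5][CH2:9][CH2:7]C(=O)C(F)(F)F>>CS[C:1]([SH:6])=[O:5].O=C(C(F)(F)F)[CH:7]=[CH2:9]`

`CS[C:1](=[S:6])[O:5][CH2:9][CH2:7]CC#N>>CS[C:1]([SH:6])=[O:5].N#CC[CH:7]=[CH2:9]`

The two reactions drawn here belong to one class: read from left to right, each is a Chugaev elimination.

In the trifluoroacetyl member and the cyanomethyl member alike, the starting molecule is a methyl xanthate: C1 carries a methylthio group, a double bond to S6 and a single bond to O5, and O5 leads through the methylene carbon C9 to C7, a second methylene carbon that holds H7. The working part is the same in both. S6 picks up H7 from C7, so the H7-S6 bond forms, while H7-C7 breaks and C9-O5 breaks. C7-C9 rises to a double bond, O5-C1 rises to a double bond, and C1-S6 drops to a single bond. At the transition state the reacting atoms form a ring of six atoms. The one changed group sits directly on C7, the atom that gives up H7. In the trifluoroacetyl member it is a carbonyl carbon bonded to C7 and bearing a trifluoromethyl group. In the cyanomethyl member it is a methylene carbon bonded to C7 and bearing a cyano group. Both reactions release the same sulfur compound, with a thiol group on C1 beside the methylthio group. The alkene keeps the changed group: a trifluoromethyl vinyl ketone from the trifluoroacetyl member, allyl cyanide from the cyanomethyl member.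

Both members' barriers are counted from the reactant at its lowest located minimum; gaps of 1.0 kcal/mol or less are left uncalled; one set of geometries, from B3LYP-D3(BJ)/def2-SVP, serves both kinds of energy, and the harmonic frequencies come from there too; every barrier below is computed at B3LYP-D3(BJ)/def2-SVP in the gas phase; a zero-point-corrected energy holds the electronic energy and the zero-point energy of the harmonic vibrations. The trifluoroacetyl member comes to a barrier of 33.5 kcal/mol in electronic energy, the cyanomethyl member to one of 41.0 kcal/mol, a gap of 7.5 kcal/mol with the trifluoroacetyl member as the lower. The trifluoroacetyl member's barrier stands at 28.6 kcal/mol and the cyanomethyl member's at 36.0 kcal/mol in the zero-point-corrected energy; the gap is 7.4 kcal/mol, and the lower barrier is the trifluoroacetyl member's. The change from electronic energy to the zero-point-corrected energy moves the trifluoroacetyl member's barrier by -4.9 kcal/mol and the cyanomethyl member's by -5.0 kcal/mol; taken as the cyanomethyl member's barrier less the trifluoroacetyl member's, the gap is +7.5 kcal/mol in electronic energy and +7.4 kcal/mol in the zero-point-corrected energy, a move of 0.1 kcal/mol. For the 75 pairs counted in this class, which 92 reactions make up, a barrier's move has a median size of 4.6 kcal/mol, a gap's move one of 0.3 kcal/mol, and eight of ten gaps move by no more than 0.6 kcal/mol; of the 56 pairs whose gap is called in electronic energy, the order is kept in the zero-point-corrected energy by 53, turned round by none and too close to call for 3; this pair is one of those counted. As for a further pair of this class, the gap in electronic energy carries over to the zero-point-corrected energy as it is, within 0.6 kcal/mol in eight cases of ten; against a gap's 0.3 kcal/mol, a barrier's own median move is 4.6 kcal/mol: twice as much or more; the 0.6 kcal/mol comes from the spread of the gaps' moves and holds nothing of the error of the harmonic treatment. For this pair the gap's move is 0.1 kcal/mol: within the 0.6 kcal/mol of eight in ten; the trifluoroacetyl member has the lower barrier in electronic energy and in the zero-point-corrected energy alike: the order holds.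

How often such an estimate holds was counted on some computed cases of the class; for further cases it may hold less often.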